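How do I follow a barrier from the electronic energy to the free energy, and what does that walk look like for a reaction of one molecule next to a reaction of two?

`C[C:1](=[C:9]=O)/[CH:7]=[CH:12]/N` is the starting molecule of the first reaction, and `C[C:6](N)=[CH2:8]` and `C[N:4]=[N+:2]=[N-:5]` are the starting molecules of the second reaction. Let us read them atom by atom and leave the energies for afterwards.

Take the molecule of the first reaction. It is a ketene with a short chain attached. C9 is the ketene carbon: it has a double bond to oxygen on one side and a double bond to C1 on the other. C1 bears a methyl group and is joined by a single bond to C7. C7 is doubly bonded to C12, and C12 bears an amino group. The carbon chain runs C9, C1, C7, C12, with a double bond at each end and a single bond in the middle.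

The product is `C[C:1]1=[CH:7][CH:12](N)[C:9]1=O`. The two ends of the chain have met: C12-C9 forms, and the ring is closed. The bonds inside the chain are drawn anew as well. C1-C9 drops to a single bond, C1-C7 rises to a double bond, and C7-C12 drops to a single bond. What stands there at the end is a ring of four carbon atoms, a cyclobutenone. The oxygen is still doubly bonded to C9, which is now a ring ketone. The methyl group still sits on C1 and the amino group on C12, and C12 has become a carbon with four single bonds. Every atom of the start is there at the end.

Now the second reaction. One molecule is an alkene in which C6 bears both a methyl group and an amino group, while C8 is a methylene end doubly bonded to C6. The other molecule is methyl azide, three nitrogens in a row. N4 bears the methyl group, N2 in the middle is drawn with a positive formal charge, and N5 at the free end is drawn with a negative one.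

Its product is `C[N:4]1[N:2]=[N:5][C:6](C)(N)[CH2:8]1`. Two bonds form. C6-N5 forms between the substituted carbon and the end nitrogen, and C8-N4 forms between the methylene carbon and the nitrogen with the methyl group. C6-C8 drops to a single bond, and N4-N2 drops to a single bond. The double bond left in the drawing lies between N2 and N5, and the formal charges are gone. The new ring has five atoms, three nitrogens and two carbons. Two molecules have become one.

Where are the two alike, going by the drawings? Both close a ring, and both keep all their atoms. Both have an amino group on a carbon of a carbon-carbon double bond, and in both that carbon takes a new bond. Where do they part? One makes a single new carbon-carbon bond within a chain, the other two new carbon-nitrogen bonds between two molecules. One has an oxygen and a ring of four, the other three nitrogens, drawn charges and a ring of five. There is much that separates them.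

Read side by side, the second reaction starts from two molecules, the first reaction from one; in neither is a hydrogen among the atoms whose bonds form or break.

How high is each barrier, and how is it counted? All barriers here stand at ωB97M-V/def2-TZVP on geometries from B3LYP-D3(BJ)/def2-SVP in the gas phase; the first reaction's barriers are counted from the minimum at the reactant end of the path, the second's from the separated molecules. Temperature 298.15 K; zero-point and thermal terms from the frequencies at B3LYP-D3(BJ)/def2-SVP. The barrier of the first reaction, kind by kind, in kcal/mol: 25.1 (electronic energy), 24.3 (with zero-point energy), 23.8 (enthalpy), 25.1 (free energy, harmonic, 1 atm), 25.0 (free energy, low modes after Grimme, 1 M). The barrier of the second reaction, kind by kind, in kcal/mol: 24.6 (electronic energy), 25.7 (with zero-point energy), 25.0 (enthalpy), 37.9 (free energy, harmonic, 1 atm), 36.3 (free energy, low modes after Grimme, 1 M).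

Now go through the kinds of energy one at a time. What does the zero-point energy do? In the calculation, adding zero-point energy moves the first reaction's barrier by -0.8 kcal/mol and the second reaction's by +1.1 kcal/mol: the first reaction's step is the lower by 1.9 kcal/mol. Which step along the walk is the largest? Among the steps from one kind of energy to the next, the largest single step in size is the same in both reactions, the entropy term: +1.3 kcal/mol in the first, +12.9 kcal/mol in the second. Spelled out for both reactions, going from enthalpy to free energy (harmonic, 1 atm) moves the second reaction's barrier by +12.9 kcal/mol and the first reaction's by +1.3 kcal/mol: the second reaction's step is the higher by 11.6 kcal/mol.

The fifth kind of energy also brings a new standard state. From 1 atm to 1 M: the second reaction's free-energy barrier, in which two molecules become one saddle point, falls by 1.9 kcal/mol at 298.15 K (RT ln 24.46); the first reaction's, in which one species goes in, stays as it is.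

With all five kinds laid out, in electronic energy the two barriers lie within 1.0 kcal/mol of each other; in free energy (low modes after Grimme, 1 M) the second reaction's is the higher by 11.3 kcal/mol. Is this pair alone in that? Looking beyond it, the step from enthalpy to free energy is the higher for the reaction from two molecules, as in 100 of 100 pairs of this kind. Where two molecules must meet, the saddle point has less freedom of motion than the separate molecules; the entropy lost, times the temperature, adds to the free-energy barrier.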